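`C[C:1]([O:2][C@@H:5](c1cccc(C(F)(F)F)c1)[CH:4]=[CH2:6])=[CH2:8]`

What does one swap on C5 do to this rearrangement? I read the structures. The 3-(trifluoromethyl)phenyl member is `[CH2:6]=[CH:4][C@@H:5]([O:2][C:1](=[CH2:8])C)c1cccc(C(F)(F)F)c1`. O2 links C1 to C5. C1 carries the methylene end C8. C5 carries C4, which is double-bonded to the methylene end C6. The 2-furyl member is `[CH2:6]=[CH:4][C@@H:5]([O:2][C:1](=[CH2:8])C)c1ccco1`. The ring on C5 is the one thing I changed.

The step itself is `C[C:1]([O:2][C@@H:5](c1cccc(C(F)(F)F)c1)[CH:4]=[CH2:6])=[CH2:8]>>C[C:1](=[O:2])[CH2:8][CH2:6]/[CH:4]=[CH:5]\c1cccc(C(F)(F)F)c1`. C8-C6 forms. O2-C5 breaks. C1-O2 rises to a double bond, C5-C4 rises to a double bond, and C8-C1 and C4-C6 drop to single bonds. The reacting atoms form a ring of six atoms. I place the changed group now: it sits directly on C5, an atom that loses a bond.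

I have two questions. What happens to the barrier? And does the change reach only the breaking bond at C5, or also the forming bond, whose end C6 stands two bonds away?

I start with the energies. What follows is electronic energy at ωB97M-V/def2-TZVP on geometries from B3LYP-D3(BJ)/def2-SVP in the gas phase wherever nothing else is named, with each barrier counted from the reactant at its lowest located minimum. In the calculation, from the 2-furyl member to the 3-(trifluoromethyl)phenyl member the barrier in electronic energy above the reactant at its lowest located minimum at ωB97M-V/def2-TZVP//B3LYP-D3(BJ)/def2-SVP in the gas phase goes up by 1.5 kcal/mol, from 30.6 kcal/mol to 32.1 kcal/mol.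

Now I look at the transition states. Bond orders are Wiberg bond orders in the IAO basis, at B3LYP-D3(BJ)/def2-SVP. I take the breaking bond at C5 now, and how far each bond has come. The two members are about the same in the O2-C5 distance, the share of its change in bond order that C8-C6 has made and the share of its change in bond order that O2-C5 has made, all at the transition state. I commit to that and move on. The forming bond is next. In the computed structures, C8-C6 at the transition state of the 2-furyl member, 2.55 Å, is longer than that bond at the transition state of the 3-(trifluoromethyl)phenyl member, 2.45 Å.

Inside each member, which bond has come further? O2-C5 is further along than C8-C6 at the transition state of the 2-furyl member. At the transition state of the 3-(trifluoromethyl)phenyl member, O2-C5 is further along than C8-C6.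

Where does each step end? As computed, the reaction energy in electronic energy between the separate, relaxed molecules of the two sides at ωB97M-V/def2-TZVP//B3LYP-D3(BJ)/def2-SVP in the gas phase for the 2-furyl member, -24.1 kcal/mol, is lower than that for the 3-(trifluoromethyl)phenyl member, -20.6 kcal/mol.

Does the barrier go along with the C8-C6 distance at the transition state here? In this pair the lower barrier in electronic energy above the reactant at its lowest located minimum at ωB97M-V/def2-TZVP//B3LYP-D3(BJ)/def2-SVP in the gas phase goes with the longer C8-C6 distance at the transition state.

The calculation holds one more pair of barriers. The barrier in electronic energy above the reactant at its lowest located minimum at B3LYP-D3(BJ)/def2-SVP in the gas phase for the 2-furyl member, 21.8 kcal/mol, is lower than that for the 3-(trifluoromethyl)phenyl member, 25.3 kcal/mol.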